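`c1ccc(O[C:2](/[CH:1]=[CH:6]\[CH:4]=[CH2:8])=[CH2:5])cc1>>c1ccc(O[C:2]2=[CH:1][CH:6]=[CH:4][CH2:8][CH2:5]2)cc1`

`N#Cc1ccc([C:2](/[CH:1]=[CH:6]\[CH:4]=[CH2:8])=[CH2:5])cc1>>N#Cc1ccc([C:2]2=[CH:1][CH:6]=[CH:4][CH2:8][CH2:5]2)cc1`

The two reactions shown share their class: either one, taken from left to right as drawn, is a 6 pi electrocyclic ring closure.

The single change between the two structures is the group on C2: the phenoxy member bears a phenoxy group there, joined to C2 through its oxygen atom, and the 4-cyanophenyl member bears a 4-cyanophenyl group, joined to C2 through a ring carbon. The left-hand side of each reaction is an open-chain triene whose carbon chain runs C5, C2, C1, C6, C4, C8, with methylene ends at C5 and C8. The right-hand side of each reaction is a six-membered ring of these same six carbons, with two double bonds in it. The bond changes are the same in both members. C8-C5 forms, a new bond between the two chain ends, and closes the ring. Each of C2-C5, C6-C1 and C8-C4 drops to a single bond. Each of C1-C2 and C4-C6 rises to a double bond. On both sides the varied group stands on C2, itself an atom whose bonds change and the neighbour of C5, one end of the new bond. C2 is an inner chain atom on the left-hand side and a ring atom on the right-hand side. In the 4-cyanophenyl member the cyano group stands further off, on the benzene ring, para to the carbon joined to C2.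

Either member's reaction energy is a difference between the reactant and the product, each at its lowest located minimum: right-hand side less left-hand side; the four reaction energies are electronic energies, computed at B3LYP-D3(BJ)/def2-SVP; the structures of reactants and products were optimised once, in the gas phase, and both media use them; two reaction energies within 1.0 kcal/mol of each other are too close to call; otherwise the more negative one is named as the lower. In the gas phase the reaction energy of the phenoxy member is -19.0 kcal/mol and that of the 4-cyanophenyl member -22.0 kcal/mol; the 4-cyanophenyl member's reaction energy is the lower of the two, by 3.0 kcal/mol. In a conductor-like polarizable continuum model of toluene, -18.9 kcal/mol is computed as the reaction energy of the phenoxy member, -22.0 kcal/mol as that of the 4-cyanophenyl member: the 4-cyanophenyl member is lower in reaction energy by 3.1 kcal/mol. On paper, the 4-cyanophenyl member's reaction forwards and the phenoxy member's backwards add up to an exchange, whose energy is the 4-cyanophenyl member's reaction energy less the phenoxy member's. As the medium changes, the phenoxy member's reaction energy shifts by +0.1 kcal/mol, the 4-cyanophenyl member's by 0.0 kcal/mol; with its sign, the difference is -3.0 kcal/mol before and -3.1 kcal/mol after the change, 0.1 kcal/mol apart. Within the class (108 counted pairs from 88 reactions), by size, reaction energies shift by 0.2 kcal/mol in the median and differences change by 0.1 kcal/mol; eight in ten differences change by no more than 0.3 kcal/mol; a lower member can be named in the gas phase in 81 pairs: in the conductor-like model of toluene the same member is lower in 77, the other in none, and the call is too close in 4; this pair was itself counted. On a further pair from this class, the difference in the gas phase is kept as the estimate in the conductor-like model of toluene, with 0.3 kcal/mol either way covering eight cases out of ten; of the 81 ranked pairs the ranking survives in 77; for a single reaction energy the median shift is 0.2 kcal/mol, two times the difference's 0.1 kcal/mol or more; the accuracy of the continuum model is not what these counts test. Carried over unchanged, this pair's difference would be off by 0.1 kcal/mol, within the 0.3 kcal/mol allowed; the 4-cyanophenyl member stays the lower member, in the gas phase and in the conductor-like model of toluene.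

How often such an estimate holds was counted on some computed cases of the class; for further cases it may hold less often.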